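`C[C:6](O)([OH:8])[CH:4](C)[CH:3]=[O:1]`

On C6 of `C[CH:4]([CH:3]=[O:1])[C:6](C)(O)[OH:8]` sit a methyl group and two hydroxyl groups, one of them made up of O8 and H8. Its neighbour C4 bears a methyl group and a hydrogen. C4 is bonded in turn to C3, the aldehyde carbon, which holds O1 by a double bond. The step as drawn is `C[C:6](O)([OH:8])[CH:4](C)[CH:3]=[O:1]>>C[C:6](O)=[O:8].C/[CH:4]=[CH:3]/[OH:1]`.

This step is classed by the bonds that change in it: a hydrogen-oxygen bond forms, a carbon-carbon bond breaks, a hydrogen-oxygen bond breaks, a carbon-carbon single bond becomes a double bond, a carbon-oxygen single bond becomes a double bond and a carbon-oxygen double bond becomes a single bond; the other members are steps that start from one molecule, taken from two public data sets and computed anew, that share this pattern. The class takes in which changing bonds share an atom and leaves out all else in a structure; in size the members go up to 10 non-hydrogen atoms.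

Where does the hydrogen go? H8 passes from one oxygen to the other: O8-H8 breaks and O1-H8 forms, with the aldehyde oxygen as its new partner.

Which bond parts the molecule? C6-C4 breaks, and the one reactant molecule becomes two product molecules.

Which atoms take part at the saddle point? There the reacting atoms form a ring of six atoms: H8, O1, C3, C4, C6 and O8.

What is new in the products? In acetic acid, `C[C:6](=[O:8])O`, C6-O8 rises to a double bond, beside the remaining hydroxyl group on C6. In the enol `C/[CH:4]=[CH:3]/[OH:1]`, C3-C4 rises to a double bond, C3-O1 drops to a single bond, and O1 now bears the former H8.

One level throughout, B3LYP-D3(BJ)/def2-SVP, gas phase, geometries and harmonic frequencies included; in this class one molecule passes through the saddle point; each barrier is taken from the minimum at the reactant end of the path. Zero-point energy is what a molecule's vibrations keep at absolute zero; a barrier takes in its change from starting point to saddle point. A correction of -3.9 kcal/mol leads from this step's barrier of 28.8 kcal/mol in electronic energy to 24.9 kcal/mol with zero-point energy. 31 steps of the class are counted: their median correction is -3.7 kcal/mol, and four of five run from -4.4 kcal/mol to -2.2 kcal/mol; this step's correction lies inside that range. With 3.7 kcal/mol taken off, the electronic barrier met the barrier with zero-point energy within 1.5 kcal/mol in at least four of five counted steps; the same serves for a further step of the class. Tried on this step: 28.8 kcal/mol with 3.7 kcal/mol taken off comes to 25.1 kcal/mol; the calculation gives 24.9 kcal/mol: 0.2 kcal/mol off, inside the margin.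

How often such an estimate holds was counted on some computed cases of the class; for further cases it may hold less often.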